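Let us begin at the board with the bonds in play, on a cobalt hydride that holds an alkene: `[CoH:1]<-1(<-[P:4](C)(C)C)(<-[CH2:3]=[CH:2]1C/N=C1/N(C(=O)C(=O)S1)NC(c1ccncc1)=O)(<-[C-]#[O+])<-[C-]#[O+]>>[Co:1](<-[C-]#[O+])([C@H:2]([CH3:3])C/N=C1/N(NC(c2ccncc2)=O)C(=O)C(=O)S1)(<-[P:4](C)(C)C)<-[C-]#[O+]`

C3-H1 forms, and Co1-H1 and Co1-C3 pass into an agostic contact. The drawing shows an insertion of an alkene into a cobalt-hydrogen bond that gives the branched alkyl. The side chain on C2 ends in an iminothiazolidinedione ring with a pyridine amide on its nitrogen. Now we read the metal. At the start Co1 carries trimethylphosphine and two carbon monoxide ligands. The alkene starts lined up with the bond from Co1 to H1. On Co1, P4 starts opposite H1, and at the end it still stands opposite H1. We also settle how to read what we have drawn. An arrow in the drawing shows a ligand atom that lends electrons to the metal, and neighbouring carbons with arrows are held side-on as one unit. The drawing leaves it out, but at the end H1 and C3 are still held by Co1, an agostic contact. Both energies and geometries are those of a neural network potential, OrbMol v2; OrbMol v2 approximates ωB97M-V/def2-TZVPD, and a small network trained at this level on like steps corrected geometries and energies alike. All three points were computed with paired spins, as a singlet.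

The forecaster saw the structures, the type of step, the method and a remark on the start, but no number. The forecaster judged the start a crowded, electron-saturated cobalt hydride that needed little reorganisation, with the hydrogen able to slide onto the terminal carbon C3. It reasoned that the strongly donating phosphine enriched the hydride in electrons and weakened its hold on the metal, which made the transfer easier than in an all-carbonyl analogue. It also judged that the carbonyls kept the metal from gripping the alkene too tightly, though they still stabilised the start somewhat. Against this, it weighed the bulky side chain on C2 and the secondary carbon that the branched alkyl places on cobalt beside the phosphine, and it expected a real barrier, not a free slide. It pictured the product as an electron-deficient alkyl, probably eased by an agostic contact from the new methyl group. It reasoned that the bonds gained roughly paid for the bonds lost, and it expected a step only modestly downhill. It expected an early to middling saddle point, with Co1-H1 stretched only slightly and C3-H1 still long.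

Now we turn to the calculation and write the energies on the board. Barriers count from the starting form, as gas-phase electronic energy. We find a saddle point 1.7 kcal/mol above the start. A single initial conformer stands behind the barrier. Counted from the start, the final form is 2.2 kcal/mol lower. We set the forecast beside these energies: the guess of 8.0 kcal/mol for the barrier ended up 6.3 kcal/mol too high, and the forecast of -6.0 kcal/mol for the end minus the start turned out 3.8 kcal/mol too low.

Next we follow the atoms. How far has the hydrogen travelled? C3-H1 is 1.68 Å at the saddle and 1.24 Å in the product form. What does the metal do with it meanwhile? At the saddle point Co1-H1 comes to 1.49 Å; it is 1.48 Å in the reactant form and 1.61 Å in the product form. What happens at the terminal carbon on cobalt? Co1-C3 is 2.11 Å at the saddle point, against 2.16 Å in the reactant form and 2.13 Å in the product form. What becomes of the alkene? At the transition state C2-C3 comes to 1.40 Å; it is 1.36 Å in the reactant form and 1.46 Å in the product form. Which carbon ends up on the metal? Co1-C2 is 2.09 Å in the transition structure and 1.99 Å in the product form. Where does the phosphine go? Co1-P4 moves from 2.19 Å through 2.17 Å in the transition structure to 2.14 Å. What angles frame the transfer? At the saddle point the angle C2-Co1-H1 comes to 91°, and at the saddle point the angle Co1-H1-C3 comes to 83°. Then we turn back to the forecast geometry: on C3-H1 in the transition structure the forecaster named 1.72 Å, which is 0.04 Å too long, and on Co1-H1 at the saddle point the forecaster said 1.52 Å, which is 0.03 Å too long.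

We finish by writing the limits along the edge of the board. One barrier of the step, forward or back, lies near the method's error. Electronic energies hold no zero-point energy, and a hydrogen moves in this step. Forms with the ligands rearranged were not computed. No other reactive group of the molecule was tried. Which carbon ends on cobalt was set by the drawing and not found by the calculation.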